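`CC[B:3](CC)[CH2:9]/[CH:2]=[CH:8]/OC(F)(F)F`

Two ethyl groups sit on boron B3, and a trifluoromethoxy group sits on C8, at the other end of a three-carbon chain from the boron: `CC[B:3](CC)[CH2:9]/[CH:2]=[CH:8]/OC(F)(F)F>>CC[B:3](CC)[C@@H:8](OC(F)(F)F)[CH:2]=[CH2:9]`. On the left, B3 is bound to three carbons: the two ethyl carbons and C9. C9 is a methylene group with two hydrogens, and its other neighbour is C2. C2 carries one hydrogen and is joined by the double bond to C8. C8 carries one hydrogen and the oxygen of the trifluoromethoxy group, and that oxygen is bound in turn to a carbon with three fluorines. The double bond is drawn trans, with C9 and the oxygen on opposite sides of it. On the right, B3 again has three carbon neighbours: the two ethyl carbons and C8. C8 now carries boron, oxygen, hydrogen and C2, four different groups, and the drawing gives it one definite hand as a stereocentre. C2 and C9 make up a vinyl group on C8, with C9 as its methylene end.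

As drawn, from left to right, this step is a 1,3-borotropic shift of an allylboron compound.

Boron moves from one end of the three-carbon chain to the other. B3-C8 forms and B3-C9 breaks. The carbon chain stays intact while its double bond changes place: C2-C8 drops to a single bond and C9-C2 rises to a double bond. C2 is the middle carbon of the chain, and boron is bound to it on neither side of the arrow. Both ethyl groups stay on boron, and the trifluoromethoxy group stays on C8 in the same step. In the reactant C8 is a doubly bound carbon with an oxygen on it; in the product it is a singly bound carbon with both boron and oxygen on it. C9 makes the opposite change, from a carbon bound to boron to the bare methylene end of a double bond. Reactant and product are isomers, built from the same ethyl groups, the same trifluoromethoxy group and the same three-carbon chain. The atoms to watch are B3, C9, C2 and C8.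

A bond's progress is the share made of its change in Wiberg bond order from end to end of the path; the energies, electronic, in the gas phase, at B3LYP-D3(BJ)/def2-SVP, count from the minimum at the reactant end of the path. The barrier comes to 14.5 kcal/mol, the reaction energy to +1.6 kcal/mol. At the saddle point B3-C8 measures 1.78 Å (bond order 0.63) and B3-C9 measures 1.87 Å (bond order 0.54). There the two forming and breaking bonds have come 55% of their way on the mean; in its class, 155 steps computed alike, the median is 54% and eight of ten lie between 50% and 59%: this step lies inside that span. Cut in two at their median reaction energy, +4.5 kcal/mol, these steps stand so: the less uphill half has its saddle points at a median of 53%, the other half at 54%: within a point of each other: in this class the two halves do not part; this step is of the less uphill half. Its class beside two others computed alike, in the order of their median reaction energies; each gives that median and the median of how far the bonds have come at the saddle points: a ring closure of an N-imidoyl nitrile imine to a 4H-1,2,4-triazole, 39 steps: -50.8 kcal/mol, 11%; a gas-phase four-centre addition of a single alcohol molecule across the carbonyl group of a ketene, 30 steps: -10.6 kcal/mol, 49%; this step's class, 155 steps: +4.5 kcal/mol, 54%. In this step's class the bonds have come within 5 points of the class's median in eight of ten or more of the steps: so much to allow for on a next step of the class.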